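`C[N+:3](=[CH2:9])[CH-:6][C:1](C(F)(F)F)=[C:4](C)[CH3:8]`

A: Start with what sits on the reacting atoms. N3 carries a methyl group and the formal positive charge, and it is double-bonded to the methylene carbon C9. Its other neighbour, C6, bears one hydrogen and the formal negative charge. C6 is joined to C1, which holds the trifluoromethyl group, and C1 is double-bonded to C4. C1 and C4 hold no hydrogen. C4 carries two methyl groups, and one of them is C8, with H8 among its hydrogens.

B: And the other side of the arrow?

A: Here is the step as drawn: `C[N+:3](=[CH2:9])[CH-:6][C:1](C(F)(F)F)=[C:4](C)[CH3:8]>>C[N:3]([CH3:9])/[CH:6]=[C:1](/C(F)(F)F)[C:4](C)=[CH2:8]`. The step drawn here, read from left to right, is a [1,6] shift of hydrogen from a methyl group, cis to the dipole on the far carbon of the vinyl group, to the methylene end of a vinyl azomethine ylide, giving an N-methyl-1-aminodiene.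

B: Read me the chain of atoms that lies between the old and the new place of H8.

A: C8, C4, C1, C6, N3, C9. H8-C9 forms and H8-C8 breaks. C8-C4 gains double-bond character, C1-C6 rises to a double bond, C4-C1 drops to a single bond and N3-C9 drops to a single bond. The right-hand structure carries no formal charges. N3 holds two methyl groups there, and C9 is one of them. C4 keeps one methyl group, with C8 as its methylene end, while C6 keeps its hydrogen and C1 its trifluoromethyl group.

B: The drawings leave the numbers open. What are the terms for them?

A: The level is B3LYP-D3(BJ)/def2-SVP in the gas phase, the energies are given in electronic energy and a barrier is counted from the minimum at the reactant end of the path, unless something else is named. By bond order is meant the Wiberg bond order in the IAO basis.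

B: Where does the transition state lie?

A: The transition state comes at 41% of the stretch of the path in which the bonds change.

B: How far have the bond changes come there?

A: Judged by how far the bond changes have come at the transition state, 31% on average (under 40% early, over 60% late), the transition state is early; the per cent of the stretch says where it lies on the way, which is another measure. The path has a single stage.

B: How high is that transition state?

A: The climb comes out as a 2.9 kcal/mol barrier in electronic energy above the minimum at the reactant end of the path at B3LYP-D3(BJ)/def2-SVP in the gas phase. Beside it stands a 5.8 kcal/mol barrier in electronic energy above the minimum at the reactant end of the path at ωB97M-V/def2-TZVP//B3LYP-D3(BJ)/def2-SVP in the gas phase.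

B: Take H8 next. Further along the path, where does it stand between C8 and C9?

A: At 49% of the stretch of the path in which the bonds change, the electronic energy at B3LYP-D3(BJ)/def2-SVP in the gas phase is 1.8 kcal/mol above the minimum at the reactant end of the path, with H8-C9 at 1.41 Å (bond order 0.48), H8-C8 at 1.37 Å (0.45).

B: And at a point further on, what do H8-C9 and H8-C8 show?

A: At 95% of that stretch the energy is -17.2 kcal/mol, with H8-C9 at 1.11 Å (bond order 0.88), H8-C8 at 1.95 Å (0.06). From the point at 95% of that stretch the energy has 7.5 kcal/mol yet to fall to the minimum at the product end of the path. The whole step comes to a -24.7 kcal/mol reaction energy in electronic energy between the minima at the two ends of the path at B3LYP-D3(BJ)/def2-SVP in the gas phase.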